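Look at the left side of `CC(C)[N+:2]([B-:1](Cl)(Cl)[CH2:8][CH:9]=[CH2:4])=[CH2:7]>>CC(C)[N:2]([B:1](Cl)Cl)[CH2:7][CH2:4][CH:9]=[CH2:8]`. B1 carries two chlorine atoms and a formal negative charge, and it holds the allyl chain through the methylene carbon C8. Next to it stands N2, with a formal positive charge, an isopropyl group and a double bond to the methylene carbon C7. The other end of the allyl chain is the methylene carbon C4. On the right side, C4 is bonded to C7, C8 is a terminal methylene carbon, and neither B1 nor N2 bears a formal charge.

Which bonds have to change? C4-C7 forms and C8-B1 breaks. C9-C8 rises to a double bond, C4-C9 drops to a single bond, and N2-C7 drops to a single bond. The step drawn here, read from left to right, is a transfer of the allyl group from boron to the imine carbon within the adduct of an allylborane with an imine, over a ring of six, giving an aminoborane.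

What is the top of the path like? The saddle point and the minima on both sides were optimised at B3LYP-D3(BJ)/def2-SVP in gas phase. In the optimised saddle point the reacting atoms form a ring of six atoms, a chair. Every other level here is a single point on those geometries. Two questions remain open: how high is the barrier, and how far does its value differ from level to level?

What follows is electronic energy at B3LYP-D3(BJ)/def2-SVP in the gas phase, with each barrier counted from the reactant at its lowest located minimum, wherever nothing else is named. The saddle point lies at a barrier of 8.5 kcal/mol in electronic energy above the reactant at its lowest located minimum at B3LYP-D3(BJ)/def2-SVP in the gas phase. A single-point calculation on those optimised structures yields a barrier of 8.8 kcal/mol in electronic energy above the reactant at its lowest located minimum at M06-2X/6-31G(d)//B3LYP-D3(BJ)/def2-SVP in the gas phase. Another single-point calculation comes to a barrier of 7.0 kcal/mol in electronic energy above the reactant at its lowest located minimum at PBE0-D3(BJ)/def2-TZVP//B3LYP-D3(BJ)/def2-SVP in the gas phase.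

And what separates the two ends of the step? The geometry's own level has a -18.6 kcal/mol reaction energy in electronic energy between the reactant and the product, each at its lowest located minimum at B3LYP-D3(BJ)/def2-SVP in the gas phase. The first single point has a -17.7 kcal/mol reaction energy in electronic energy between the reactant and the product, each at its lowest located minimum at M06-2X/6-31G(d)//B3LYP-D3(BJ)/def2-SVP in the gas phase. The second single point has a -18.0 kcal/mol reaction energy in electronic energy between the reactant and the product, each at its lowest located minimum at PBE0-D3(BJ)/def2-TZVP//B3LYP-D3(BJ)/def2-SVP in the gas phase.

How far, then, does each single-point barrier stand from the barrier on the geometry's own level? Going from B3LYP-D3(BJ)/def2-SVP to M06-2X/6-31G(d)//B3LYP-D3(BJ)/def2-SVP, in electronic energy in the gas phase, moves the barrier, counted from the reactant at its lowest located minimum, by 0.3 kcal/mol: the two values count as about the same. For the remaining level, going from B3LYP-D3(BJ)/def2-SVP to PBE0-D3(BJ)/def2-TZVP//B3LYP-D3(BJ)/def2-SVP, in electronic energy in the gas phase, lowers the barrier, counted from the reactant at its lowest located minimum, by 1.5 kcal/mol.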